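In `C=C/C=C/[c:3]1o[cH:4][cH:8][cH:6]1.C[N:7]=[O:9]>>C=C/C=C/[C@@:3]12O[C@@H:4]([CH:8]=[CH:6]1)[O:9][N:7]2C`, the bonds to be made are C3-N7 and C4-O9, and no pair of bonded atoms comes apart. The step drawn here, read from left to right, is a hetero-Diels-Alder reaction of a diene with a heterodienophile. The left side holds two molecules. One is a furan, a five-membered ring of one oxygen and four carbons, with the ring oxygen bonded to both C3 and C4 and with the double bonds C3-C6 and C8-C4. C3 carries a butadienyl chain whose inner double bond is drawn trans; C4 carries one hydrogen, as do C6 and C8. The other molecule is nitrosomethane, in which N7 bears a methyl group and a double bond to O9, and O9 bears nothing further. On the right stands one bridged bicyclic molecule. C3-C6 and C8-C4 each drop to a single bond, C6-C8 rises to a double bond, and N7-O9 drops to a single bond. A ring of six atoms runs through C3, C6, C8, C4, O9 and N7, and the ring oxygen links C3 and C4. C3 has bonds to the ring oxygen, C6, N7 and the chain, with no hydrogen; C4 has bonds to the ring oxygen, C8, O9 and its hydrogen. N7 has bonds to C3, O9 and the methyl group. Both bridgeheads are drawn with a defined configuration. Reaction energies are differences between the separate, relaxed molecules of the two sides; all energies are electronic energies in the gas phase; the geometries come from B3LYP-D3(BJ)/def2-SVP and stay the same at both levels. For this step the calculation gives a reaction energy of 3.4 kcal/mol at B3LYP-D3(BJ)/def2-SVP and of 7.7 kcal/mol at B3LYP-D3(BJ)/def2-TZVP, a shift of +4.3 kcal/mol. For this class (648 counted steps), the same change of level shifts the reaction energy by +6.6 kcal/mol in the median, by +4.2 kcal/mol to +7.8 kcal/mol in eight of ten; this step, one of those counted, lies inside that span. On a further step of the class, the reaction energy at B3LYP-D3(BJ)/def2-TZVP is estimated as the one at B3LYP-D3(BJ)/def2-SVP plus 6.6 kcal/mol, allowing 2.4 kcal/mol, that span's farthest reach from its median; what the margin covers is the shift's spread among the counted steps, not the error of either level. On this step: 3.4 kcal/mol plus 6.6 kcal/mol gives 10.0 kcal/mol; the calculation at B3LYP-D3(BJ)/def2-TZVP has 7.7 kcal/mol, 2.3 kcal/mol away, inside the margin. On the same geometries the more reliable ωB97M-V/def2-TZVP gives this step a reaction energy of -2.8 kcal/mol. In electronic energy the step is therefore downhill, not uphill.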